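I look at the groups on the reacting atoms in the drawing: `COC(=O)[CH:4]=[N+:7]=[N-:3].C[C:6]#[C:8]c1cccnc1>>COC(=O)[C@H:4]1[N:7]=[N:3][C:6](C)=[C:8]1c1cccnc1`. C4 carries the ester group and one hydrogen. It is bonded to N7, and N7 is bonded to the end nitrogen N3. On the other partner, C6 bears a methyl group and C8 bears a pyridine ring.

The step drawn here, read from left to right, is a 1,3-dipolar cycloaddition of a diazo compound to an alkyne.

C4-C8 and N3-C6 are the two new bonds. C4-N7 drops to a single bond, and C6-C8 drops from a triple to a double bond. C4, N7, N3, C6 and C8 end up in one ring of five atoms.

How high is the climb to the saddle point? Which number do I call the barrier? One saddle point can carry several correct values, so I fix my terms now. Here the level is ωB97M-V/def2-TZVP//B3LYP-D3(BJ)/def2-SVP in the gas phase, energies are told in electronic energy and a barrier is measured from the separated molecules, save where something else is named. My starting value is a barrier that comes to 20.9 kcal/mol above the separated molecules, in electronic energy at ωB97M-V/def2-TZVP//B3LYP-D3(BJ)/def2-SVP in the gas phase.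

Now I keep the saddle point and change the kind of energy, one move at a time. Zero-point energy comes first: the calculation has a barrier that comes to 21.8 kcal/mol above the separated molecules, in electronic energy with zero-point energy at ωB97M-V/def2-TZVP//B3LYP-D3(BJ)/def2-SVP in the gas phase. Enthalpy is next, and here I find a barrier that comes to 21.4 kcal/mol above the separated molecules, in enthalpy at ωB97M-V/def2-TZVP//B3LYP-D3(BJ)/def2-SVP in the gas phase. Then comes free energy, where the computed climb stands at a barrier that comes to 35.1 kcal/mol above the separated molecules, in free energy (harmonic, 1 atm) at ωB97M-V/def2-TZVP//B3LYP-D3(BJ)/def2-SVP in the gas phase. Now the treatment of the low modes: I note a barrier that comes to 35.9 kcal/mol above the separated molecules, in free energy (low modes after Grimme, 1 atm) at ωB97M-V/def2-TZVP//B3LYP-D3(BJ)/def2-SVP in the gas phase.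

One choice remains. The standard state of a free energy for a dissolved species is the fixed reference concentration or pressure at which that species is counted. I switch it for the harmonic value and write down a barrier that comes to 33.2 kcal/mol above the separated molecules, in free energy (harmonic, 1 M) at ωB97M-V/def2-TZVP//B3LYP-D3(BJ)/def2-SVP in the gas phase. With the low modes treated as well, I reach a barrier that comes to 34.0 kcal/mol above the separated molecules, in free energy (low modes after Grimme, 1 M) at ωB97M-V/def2-TZVP//B3LYP-D3(BJ)/def2-SVP in the gas phase.

What happens when the geometries stay and the level changes? With the saddle point and the minima on both sides kept as optimised at B3LYP-D3(BJ)/def2-SVP, the barrier in electronic energy above the separated molecules in the gas phase comes to 15.9 kcal/mol at B3LYP-D3(BJ)/def2-SVP, 14.7 kcal/mol at B3LYP-D3(BJ)/6-31G(d), 23.6 kcal/mol at M06-2X/def2-TZVP, 23.7 kcal/mol at ωB97X-D/def2-TZVP and 20.9 kcal/mol at ωB97M-V/def2-TZVP.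

I line these up against the geometry's own level. First comes the swap of basis set alone. In electronic energy in the gas phase, the change from B3LYP-D3(BJ)/def2-SVP to B3LYP-D3(BJ)/6-31G(d)//B3LYP-D3(BJ)/def2-SVP lowers the barrier, counted from the separated molecules, by 1.2 kcal/mol. Then I take a new functional and a new basis set. In electronic energy in the gas phase, the change from B3LYP-D3(BJ)/def2-SVP to M06-2X/def2-TZVP//B3LYP-D3(BJ)/def2-SVP raises the barrier, counted from the separated molecules, by 7.7 kcal/mol. One more swap of that kind remains. In electronic energy in the gas phase, the change from B3LYP-D3(BJ)/def2-SVP to ωB97X-D/def2-TZVP//B3LYP-D3(BJ)/def2-SVP raises the barrier, counted from the separated molecules, by 7.8 kcal/mol.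

Where does the step lead? The path has a reaction energy that comes to -35.1 kcal/mol between the minima at the two ends of the path, in electronic energy at B3LYP-D3(BJ)/def2-SVP in the gas phase. The step shows a reaction energy that comes to -39.8 kcal/mol between the minima at the two ends of the path, in electronic energy at ωB97M-V/def2-TZVP//B3LYP-D3(BJ)/def2-SVP in the gas phase.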